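What does "the barrier" of this step mean, and how high is it?

Start with the drawing: `CCOC(=O)[C:8]1=[CH:4][CH:7]=[CH:2][C@:3]1(C)[CH:5]=O>>CCOC(=O)[C:8]1=[C:3](C)[C@@H:2]([CH:5]=O)[CH:7]=[CH:4]1`. C3 is the saturated ring carbon of the five-membered ring, and it carries a methyl group and the formyl carbon C5. One ring neighbour of C3 is C8, which bears the ethyl ester group. The other is C2, which bears only a hydrogen. From left to right, C5-C3 breaks and C5-C2 forms. C3-C8 rises to a double bond and C7-C4 rises to a double bond, while C2-C7 drops to a single bond and C4-C8 drops to a single bond.

The step drawn here, read from left to right, is a [1,5]-sigmatropic shift of an acyl group around a cyclopentadiene ring.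

Before any calculation, a forecaster looked at these structures. The forecaster reasoned that an acyl group should migrate easily, since its carbonyl carbon could bond to C3 and C2 at once. The ester on C8 was thought to withdraw some density from the diene and to raise the barrier slightly. The forecaster expected the product to lie below the reactant, since its new double bond would be more substituted and C3 would no longer be a quaternary centre.

Now we need a convention for the energies. Unless something else is named, an energy here is an electronic energy at ωB97M-V/def2-TZVP on geometries from B3LYP-D3(BJ)/def2-SVP in the gas phase, and a barrier is counted from the reactant at its lowest located minimum. On that convention, the calculation has a barrier of 14.6 kcal/mol in electronic energy above the reactant at its lowest located minimum at ωB97M-V/def2-TZVP//B3LYP-D3(BJ)/def2-SVP in the gas phase. The blind forecast of 19.0 kcal/mol for the barrier in electronic energy above the reactant at its lowest located minimum at ωB97M-V/def2-TZVP//B3LYP-D3(BJ)/def2-SVP in the gas phase was 4.4 kcal/mol too high.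

The same saddle point can be quoted in other kinds of energy, so let us walk through them in turn. Take zero-point energy next, and the step shows a barrier of 13.7 kcal/mol in electronic energy with zero-point energy above the reactant at its lowest located minimum at ωB97M-V/def2-TZVP//B3LYP-D3(BJ)/def2-SVP in the gas phase. Enthalpy comes after that, with a barrier of 13.4 kcal/mol in enthalpy above the reactant at its lowest located minimum at ωB97M-V/def2-TZVP//B3LYP-D3(BJ)/def2-SVP in the gas phase. For free energy, the calculation first reaches a barrier of 14.2 kcal/mol in free energy (harmonic, 1 atm) above the reactant at its lowest located minimum at ωB97M-V/def2-TZVP//B3LYP-D3(BJ)/def2-SVP in the gas phase. Giving the low modes their own treatment yields a barrier of 14.0 kcal/mol in free energy (low modes after Grimme, 1 atm) above the reactant at its lowest located minimum at ωB97M-V/def2-TZVP//B3LYP-D3(BJ)/def2-SVP in the gas phase.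

The standard state of a free energy for a dissolved species is the reference concentration at which that free energy is quoted. Changing the standard state of the harmonic free energy yields a barrier of 14.2 kcal/mol in free energy (harmonic, 1 M) above the reactant at its lowest located minimum at ωB97M-V/def2-TZVP//B3LYP-D3(BJ)/def2-SVP in the gas phase. The same change with the low-mode treatment yields a barrier of 14.0 kcal/mol in free energy (low modes after Grimme, 1 M) above the reactant at its lowest located minimum at ωB97M-V/def2-TZVP//B3LYP-D3(BJ)/def2-SVP in the gas phase.

Next, hold the structures still and change the method. Keeping the structures of the saddle point and of the minima on both sides as B3LYP-D3(BJ)/def2-SVP gave them, the barrier in electronic energy above the reactant at its lowest located minimum in the gas phase is 14.1 kcal/mol at B3LYP-D3(BJ)/def2-SVP, 13.1 kcal/mol at B3LYP/6-31G(d), 13.8 kcal/mol at B3LYP-D3(BJ)/def2-TZVP, 14.4 kcal/mol at ωB97X-D/def2-TZVP and 14.6 kcal/mol at ωB97M-V/def2-TZVP. Against the level of the geometries, going from B3LYP-D3(BJ)/def2-SVP to B3LYP/6-31G(d)//B3LYP-D3(BJ)/def2-SVP, in electronic energy in the gas phase, moves the barrier, counted from the reactant at its lowest located minimum, by 1.0 kcal/mol, which counts as about the same. Likewise, going from B3LYP-D3(BJ)/def2-SVP to B3LYP-D3(BJ)/def2-TZVP//B3LYP-D3(BJ)/def2-SVP, in electronic energy in the gas phase, moves the barrier, counted from the reactant at its lowest located minimum, by 0.3 kcal/mol, which counts as about the same. The third comparison runs the same way: going from B3LYP-D3(BJ)/def2-SVP to ωB97X-D/def2-TZVP//B3LYP-D3(BJ)/def2-SVP, in electronic energy in the gas phase, moves the barrier, counted from the reactant at its lowest located minimum, by 0.3 kcal/mol, which counts as about the same.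

A continuum medium comes last. Going from the gas phase to a conductor-like polarizable continuum model of acetonitrile at B3LYP-D3(BJ)/def2-SVP, in electronic energy, raises the barrier, counted from the reactant at its lowest located minimum, by 1.3 kcal/mol. Going from the gas phase to a conductor-like polarizable continuum model of toluene at B3LYP-D3(BJ)/def2-SVP, in electronic energy, moves the barrier, counted from the reactant at its lowest located minimum, by 0.6 kcal/mol, which counts as about the same. Going from the gas phase to the SMD (solvation model based on density) continuum model of toluene at B3LYP-D3(BJ)/def2-SVP, in electronic energy, moves the barrier, counted from the reactant at its lowest located minimum, by 0.4 kcal/mol, which counts as about the same.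

That leaves where the step leads. The path ends with a reaction energy in electronic energy between the minima at the two ends of the path at B3LYP-D3(BJ)/def2-SVP in the gas phase that comes to 0.2 kcal/mol. The calculation also has a reaction energy in electronic energy between the minima at the two ends of the path at ωB97M-V/def2-TZVP//B3LYP-D3(BJ)/def2-SVP in the gas phase that comes to -0.2 kcal/mol. The two sides show a reaction energy in electronic energy between the separate, relaxed molecules of the two sides at ωB97M-V/def2-TZVP//B3LYP-D3(BJ)/def2-SVP in the gas phase that comes to -0.1 kcal/mol. The blind forecast of -4.0 kcal/mol for the reaction energy in electronic energy between the separate, relaxed molecules of the two sides at ωB97M-V/def2-TZVP//B3LYP-D3(BJ)/def2-SVP in the gas phase was 3.9 kcal/mol too low.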